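`FC(F)(F)c1ccc([C:8]2=[C:3](Cl)[CH2:4][C:5](=[O:6])[CH2:9]2)cc1`

Could you walk me through how high the barrier is for this ketone to lose carbon monoxide, and how much that number depends on the level of theory?

The bonds to look at are C4-C5 and C9-C5 in `FC(F)(F)c1ccc([C:8]2=[C:3](Cl)[CH2:4][C:5](=[O:6])[CH2:9]2)cc1>>[O+:6]#[C-:5].FC(F)(F)c1ccc([C:8]([C:3](Cl)=[CH2:4])=[CH2:9])cc1`: both break. C5 leaves with O6 as `[C-:5]#[O+:6]`, and the five-membered ring of `[O:6]=[C:5]1[CH2:4][C:3](Cl)=[C:8](c2ccc(C(F)(F)F)cc2)[CH2:9]1` opens. The chlorine stays on C3 and the aryl ring with its trifluoromethyl group stays on C8. What remains is `[CH2:4]=[C:3](Cl)[C:8](=[CH2:9])c1ccc(C(F)(F)F)cc1`, with C4 and C9 as its two methylene ends. C3-C8 drops to a single bond. C4-C3 rises to a double bond, and so does C8-C9. C5-O6 is drawn double on the left and triple on the right.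

As drawn, from left to right, this step is a cheletropic loss of carbon monoxide from a cyclic ketone to a diene.

Two questions are now open. How high does the saddle point between these structures stand? And how far does that height differ from one level to another?

The saddle point and the minima on both sides were optimised at B3LYP-D3(BJ)/def2-SVP, the geometry's own level. Each other level here is a single point on those geometries. Energies are given in electronic energy at B3LYP-D3(BJ)/def2-SVP in the gas phase, unless something else is named, and a barrier is counted from the reactant at its lowest located minimum.

For the loss of carbon monoxide, the calculation gives a barrier of 56.9 kcal/mol in electronic energy above the reactant at its lowest located minimum at B3LYP-D3(BJ)/def2-SVP in the gas phase. The whole step comes with a 32.5 kcal/mol reaction energy in electronic energy between the separate, relaxed molecules of the two sides at B3LYP-D3(BJ)/def2-SVP in the gas phase.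

Now the other levels, one functional after another. Two of them share a functional and differ in basis set, so take these in turn. The single point at ωB97X-D/def2-SVP places the step at a barrier of 64.7 kcal/mol in electronic energy above the reactant at its lowest located minimum at ωB97X-D/def2-SVP//B3LYP-D3(BJ)/def2-SVP in the gas phase. For the whole step it has a 35.7 kcal/mol reaction energy in electronic energy between the separate, relaxed molecules of the two sides at ωB97X-D/def2-SVP//B3LYP-D3(BJ)/def2-SVP in the gas phase. Going from B3LYP-D3(BJ)/def2-SVP to ωB97X-D/def2-SVP//B3LYP-D3(BJ)/def2-SVP, in electronic energy in the gas phase, raises the barrier, counted from the reactant at its lowest located minimum, by 7.8 kcal/mol.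

The next level keeps that functional and takes another basis set. Here the step has a barrier of 60.7 kcal/mol in electronic energy above the reactant at its lowest located minimum at ωB97X-D/6-311+G(d,p)//B3LYP-D3(BJ)/def2-SVP in the gas phase. Its two sides are separated by a 29.6 kcal/mol reaction energy in electronic energy between the separate, relaxed molecules of the two sides at ωB97X-D/6-311+G(d,p)//B3LYP-D3(BJ)/def2-SVP in the gas phase. Going from B3LYP-D3(BJ)/def2-SVP to ωB97X-D/6-311+G(d,p)//B3LYP-D3(BJ)/def2-SVP, in electronic energy in the gas phase, raises the barrier, counted from the reactant at its lowest located minimum, by 3.8 kcal/mol.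

A different functional enters now, in the basis set just used. This single point yields a barrier of 55.5 kcal/mol in electronic energy above the reactant at its lowest located minimum at M06-2X/6-311+G(d,p)//B3LYP-D3(BJ)/def2-SVP in the gas phase. For the whole step it has a 24.7 kcal/mol reaction energy in electronic energy between the separate, relaxed molecules of the two sides at M06-2X/6-311+G(d,p)//B3LYP-D3(BJ)/def2-SVP in the gas phase. Going from B3LYP-D3(BJ)/def2-SVP to M06-2X/6-311+G(d,p)//B3LYP-D3(BJ)/def2-SVP, in electronic energy in the gas phase, lowers the barrier, counted from the reactant at its lowest located minimum, by 1.4 kcal/mol.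

The remaining two levels share one basis set. The first of them yields a barrier of 60.4 kcal/mol in electronic energy above the reactant at its lowest located minimum at PBE0-D3(BJ)/def2-TZVP//B3LYP-D3(BJ)/def2-SVP in the gas phase. The two sides are separated by a 36.9 kcal/mol reaction energy in electronic energy between the separate, relaxed molecules of the two sides at PBE0-D3(BJ)/def2-TZVP//B3LYP-D3(BJ)/def2-SVP in the gas phase. Going from B3LYP-D3(BJ)/def2-SVP to PBE0-D3(BJ)/def2-TZVP//B3LYP-D3(BJ)/def2-SVP, in electronic energy in the gas phase, raises the barrier, counted from the reactant at its lowest located minimum, by 3.5 kcal/mol.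

That leaves one level. The same saddle point here carries a barrier of 57.8 kcal/mol in electronic energy above the reactant at its lowest located minimum at ωB97M-V/def2-TZVP//B3LYP-D3(BJ)/def2-SVP in the gas phase. For the whole step this single point has a 25.5 kcal/mol reaction energy in electronic energy between the separate, relaxed molecules of the two sides at ωB97M-V/def2-TZVP//B3LYP-D3(BJ)/def2-SVP in the gas phase. Going from B3LYP-D3(BJ)/def2-SVP to ωB97M-V/def2-TZVP//B3LYP-D3(BJ)/def2-SVP, in electronic energy in the gas phase, moves the barrier, counted from the reactant at its lowest located minimum, by 0.9 kcal/mol, which counts as about the same.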